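The forecaster's opening thought went to the drawn step, `C/[CH:1]=[CH:4]/[CH2:6][CH2:2]/[CH:7]=[CH:9]/c1cccc(Cl)c1>>C[C@@H:1]([CH:4]=[CH2:6])[C@H:9](c1cccc(Cl)c1)[CH:7]=[CH2:2]`. The step drawn here, read from left to right, is a Cope rearrangement. In the drawing, the chain runs from C1, which bears the methyl group, through C4, C6, C2 and C7 to C9, which bears the chlorophenyl group. C1-C9 forms and C6-C2 breaks. C4-C6 and C2-C7 each rise to a double bond, and C1-C4 and C7-C9 each drop to a single bond.

The forecaster expected the two pi systems to interact unfavorably across the boat arrangement of the six reacting carbons. The forecaster reasoned that the chlorophenyl group would lose its conjugation with the alkene and that two internal alkenes would give two terminal ones, so the step should run uphill. It concluded that the barrier would combine a boat penalty, the intrinsic barrier of the step and the uphill energy.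

For the geometry, the forecaster reasoned that substituents on both ends of the forming bond would push the transition state toward a looser character with allyl-radical traits. The forecaster expected C1-C9 to be long and to exceed the breaking bond. The forecaster expected C6-C2 between its two unsubstituted carbons to stretch to a typical partly broken value. The forecaster argued that the uphill energy should pull the geometry toward the product side and partly offset that loosening. It concluded that the transition state would be central in its bond reorganization.

In the calculation the saddle point carries a single imaginary frequency of 373i cm-1. Of the stretching of the two forming and breaking bonds in the imaginary mode, C6-C2 makes up 52%. For what follows, unless the sentence names something else, read every energy as electronic energy at ωB97M-V/def2-TZVP on geometries from B3LYP-D3(BJ)/def2-SVP in the gas phase and every barrier as measured from the reactant at its lowest located minimum. This step's numbers are for its boat transition state, which lies above the chair. Energetically the step comes with a reaction energy that comes to 4.7 kcal/mol between the reactant and the product, each at its lowest located minimum, in electronic energy at ωB97M-V/def2-TZVP//B3LYP-D3(BJ)/def2-SVP in the gas phase. The climb to the saddle point comes out as a barrier of 47.3 kcal/mol above the reactant at its lowest located minimum, in electronic energy at ωB97M-V/def2-TZVP//B3LYP-D3(BJ)/def2-SVP in the gas phase. The blind forecast of 38.0 kcal/mol for the barrier in electronic energy above the reactant at its lowest located minimum at ωB97M-V/def2-TZVP//B3LYP-D3(BJ)/def2-SVP in the gas phase came out 9.3 kcal/mol too low.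

The new bond finishes as C1-C9 at 1.57 Å at the product end of the path, and at the saddle point the optimised structure has C1-C9 at 2.34 Å at the transition state. The forecast of 2.30 Å for C1-C9 came out 0.04 Å too short, which counts as a hit. The bond that breaks begins as C6-C2 at 1.55 Å at the reactant end of the path, and at the saddle point it stands as C6-C2 at 2.43 Å at the transition state. The forecast of 2.10 Å for C6-C2 came out 0.33 Å too short. C6-C2 at the transition state, 2.43 Å, is longer than C1-C9, 2.34 Å. The forecaster's guess that C1-C9 would be the longer bond did not hold.

For the next comparison, the bond orders are of Wiberg's kind, in the IAO basis and the charges are IAO charges, at B3LYP-D3(BJ)/def2-SVP. The two bonds drawn as forming and breaking stand as C1-C9 with a bond order of 0.34 at the transition state and C6-C2 with a bond order of 0.27. Among the bonds that end as double bonds, the saddle point has C4-C6 with a bond order of 1.55 and C2-C7 with a bond order of 1.58. Among those that end as single bonds, it has C1-C4 with a bond order of 1.41 and C7-C9 with a bond order of 1.36. C1-C9 has made 36% of its change in bond order, while C6-C2 has made 73% of its change in bond order. At the transition state, C1-C9 is less advanced than C6-C2. On average the two forming and breaking bonds stand at 54% of their change in bond order at the transition state, and the calculation finds a synchronicity of 0.66 at the transition state. Along the path the bonds change in one stage. The blind forecast that the transition state would be central holds: the saddle point is central.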